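Student: How high is the barrier of this step, and which number do I quote when one saddle point seems to carry several?

Tutor: Start with the drawing: `C[c:1]1[n:6][n:9][n:7](-c2ccncc2)[n:8]1>>C[C:1]#[N+:8][N-:7]c1ccncc1.[N:6]#[N:9]`. The ring has five atoms, one carbon and four nitrogens. A methyl group is bonded to C1, which lies between N6 and N8. A pyridyl group is bonded to N7, which lies between N8 and N9. C1-N6 and N7-N9 break, N6 and N9 leave as dinitrogen, and C1, N8 and N7 remain joined.

As drawn, from left to right, this step is a loss of dinitrogen from a 2,5-disubstituted tetrazole to a nitrile imine.

The forecaster reasoned that the barrier should be high, since two ring bonds would have to stretch in one step while the ring lost its delocalised sextet. The forecaster expected the pyridyl group on N7 to ease the climb only slightly. For the reaction energy, the forecaster expected the triple bond of dinitrogen to be offset by the lost ring and the high-energy dipole. The forecaster concluded that the balance would be moderately uphill.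

Now we need a convention. What follows is electronic energy at ωB97M-V/def2-TZVP on geometries from B3LYP-D3(BJ)/def2-SVP in the gas phase wherever nothing else is named, with each barrier counted from the minimum at the reactant end of the path.

The calculation gives a barrier of 44.9 kcal/mol in electronic energy above the minimum at the reactant end of the path at ωB97M-V/def2-TZVP//B3LYP-D3(BJ)/def2-SVP in the gas phase. As for the height of the saddle point, the blind forecast of 39.0 kcal/mol for the barrier in electronic energy above the minimum at the reactant end of the path at ωB97M-V/def2-TZVP//B3LYP-D3(BJ)/def2-SVP in the gas phase lies 5.9 kcal/mol under the calculated value.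

Next, keep the structures and change the kind of energy. With zero-point energy included, the step shows a barrier of 41.3 kcal/mol in electronic energy with zero-point energy above the minimum at the reactant end of the path at ωB97M-V/def2-TZVP//B3LYP-D3(BJ)/def2-SVP in the gas phase. The enthalpy counterpart is a barrier of 42.0 kcal/mol in enthalpy above the minimum at the reactant end of the path at ωB97M-V/def2-TZVP//B3LYP-D3(BJ)/def2-SVP in the gas phase. Free energy gives a barrier of 40.6 kcal/mol in free energy (harmonic, 1 atm) above the minimum at the reactant end of the path at ωB97M-V/def2-TZVP//B3LYP-D3(BJ)/def2-SVP in the gas phase. Grimme's treatment of the low modes gives a barrier of 40.7 kcal/mol in free energy (low modes after Grimme, 1 atm) above the minimum at the reactant end of the path at ωB97M-V/def2-TZVP//B3LYP-D3(BJ)/def2-SVP in the gas phase.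

The standard state of a dissolved species is the reference concentration at which its free energy is counted. At that reference, the harmonic treatment shows a barrier of 40.6 kcal/mol in free energy (harmonic, 1 M) above the minimum at the reactant end of the path at ωB97M-V/def2-TZVP//B3LYP-D3(BJ)/def2-SVP in the gas phase. The low-mode treatment shows a barrier of 40.7 kcal/mol in free energy (low modes after Grimme, 1 M) above the minimum at the reactant end of the path at ωB97M-V/def2-TZVP//B3LYP-D3(BJ)/def2-SVP in the gas phase.

Now keep the geometries and change the level.

The barrier in electronic energy above the minimum at the reactant end of the path in the gas phase, always with the saddle point and the minima on both sides as optimised at B3LYP-D3(BJ)/def2-SVP, comes to 37.4 kcal/mol at B3LYP-D3(BJ)/def2-SVP, 37.0 kcal/mol at B3LYP-D3(BJ)/6-31G(d), 45.7 kcal/mol at PBE0-D3(BJ)/def2-SVP, 47.9 kcal/mol at ωB97X-D/def2-SVP and 44.9 kcal/mol at ωB97M-V/def2-TZVP. Against the geometry's own level, in electronic energy in the gas phase, the change from B3LYP-D3(BJ)/def2-SVP to B3LYP-D3(BJ)/6-31G(d)//B3LYP-D3(BJ)/def2-SVP moves the barrier, counted from the minimum at the reactant end of the path, by 0.4 kcal/mol, which counts as about the same. Next, in electronic energy in the gas phase, the change from B3LYP-D3(BJ)/def2-SVP to PBE0-D3(BJ)/def2-SVP//B3LYP-D3(BJ)/def2-SVP raises the barrier, counted from the minimum at the reactant end of the path, by 8.3 kcal/mol. Then, in electronic energy in the gas phase, the change from B3LYP-D3(BJ)/def2-SVP to ωB97X-D/def2-SVP//B3LYP-D3(BJ)/def2-SVP raises the barrier, counted from the minimum at the reactant end of the path, by 10.4 kcal/mol.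

Where does the step lead? The geometry's own level has a reaction energy in electronic energy between the minima at the two ends of the path at B3LYP-D3(BJ)/def2-SVP in the gas phase that comes to 16.0 kcal/mol. The step has a reaction energy in electronic energy between the minima at the two ends of the path at ωB97M-V/def2-TZVP//B3LYP-D3(BJ)/def2-SVP in the gas phase that comes to 17.4 kcal/mol. The blind forecast of 12.0 kcal/mol for the reaction energy in electronic energy between the minima at the two ends of the path at ωB97M-V/def2-TZVP//B3LYP-D3(BJ)/def2-SVP in the gas phase lies 5.4 kcal/mol under the calculated value.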